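Which bond is made and which is broken in `Cc1ccc([C:9]#[C:2][CH2:4][N+:3](C)(C)[O-:1])cc1>>Cc1ccc([C:9](=[C:2]=[CH2:4])[O:1][N:3](C)C)cc1`, and what stands at the reacting atoms? The step drawn here, read from left to right, is a [2,3] shift of propargylamine N-oxides to O-allenyl hydroxylamines. C9-O1 is the bond to be made and C4-N3 the bond to be broken. The reactant is a propargylamine N-oxide. N3 carries a formal positive charge and bears two methyl groups, the methylene carbon C4 and the oxygen O1, which carries a formal negative charge. C4 is joined to the alkyne carbon C2, and C2 is triple-bonded to C9. C9 stands on a benzene ring that has a methyl group para to it. The product is an O-allenyl hydroxylamine with no formal charge, and in it O1 links C9 to N3. C9-C2 is drawn as a double bond in the product. C2-C4, a single bond in the reactant, rises to a double bond. C9, C2 and C4 make up the allene, with C2 in its middle and C4 as its methylene end. C9 bears the ring and O1. The zero of every barrier is the reactant at its lowest located minimum; all barriers rest on electronic energies from B3LYP-D3(BJ)/def2-SVP; a solvent model enters by single points alone, on the geometries optimised in the gas phase. From the gas phase to a conductor-like polarizable continuum model of toluene this step's barrier goes from 13.5 kcal/mol to 15.9 kcal/mol, and the shift is +2.4 kcal/mol. Among the steps counted for the class, 36 in all, a median shift of +1.6 kcal/mol is found, and a span of +1.1 kcal/mol to +2.5 kcal/mol for eight of ten; this step, itself counted, lies within that span. When a further step of the class is taken up, the barrier in the gas phase plus 1.6 kcal/mol serves as the estimate of the one in the conductor-like model of toluene, plus or minus 0.9 kcal/mol (so far does the span reach from its median); no error of a continuum model is in that margin, only the spread of the shift; at 0.9 kcal/mol the margin is over half of the median's 1.6 kcal/mol: the rule says which way the barrier shifts rather than how far. For the step at hand, 13.5 kcal/mol plus 1.6 kcal/mol gives 15.1 kcal/mol, beside 15.9 kcal/mol computed in the conductor-like model of toluene, a distance of 0.8 kcal/mol, inside the margin; had nothing been added, 2.4 kcal/mol would lie between the two. B3LYP-D3(BJ)/def2-SVP puts this step's gas-phase barrier too low: on the same geometries ωB97M-V/def2-TZVP gives 23.5 kcal/mol.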